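What exactly changes in this molecule when it splits, and what can I take from the numbers for the step?

Let us begin with the groups on the reacting atoms, as they stand in the drawing: `C[n:1]1[n:4][n:7][c:8](-c2ccc(Oc3ccccc3)o2)[n:5]1>>C[N-:1][N+:5]#[C:8]c1ccc(Oc2ccccc2)o1.[N:4]#[N:7]`.

The step drawn here, read from left to right, is a loss of dinitrogen from a 2-substituted tetrazole to a nitrile imine.

The left side is one molecule, `C[n:1]1[n:4][n:7][c:8](-c2ccc(Oc3ccccc3)o2)[n:5]1`, a five-membered ring of four nitrogens and one carbon. Its ring runs N1, N4, N7, C8, N5 and back to N1. A methyl group sits on N1, and no other ring nitrogen bears a group. C8 is the ring's carbon and bears a furan ring, joined through a furan carbon next to the furan oxygen. The other carbon next to that oxygen carries a phenoxy group, an oxygen that links the furan to a phenyl ring.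

The right side holds two molecules. One is `[N:4]#[N:7]`, dinitrogen, made of N4 and N7. The other is `C[N-:1][N+:5]#[C:8]c1ccc(Oc2ccccc2)o1`, an open chain in which the methyl group sits on N1, N1 is bonded to N5, N5 to C8, and C8 to the furan ring. N1 bears a formal negative charge, and N5 bears a formal positive charge.

Two bonds break: C8-N7 and N1-N4. In the drawing, no pair of atoms that stood apart on the left is bonded on the right. C8-N5, a ring bond on the left, is drawn as a triple bond on the right, and N4-N7 is drawn as a triple bond in dinitrogen.

One set of geometries, optimised at B3LYP-D3(BJ)/def2-SVP, serves both levels; reaction energies are differences between the separate, relaxed molecules of the two sides; all energies are electronic energies in the gas phase. This step's reaction energy reads 21.6 kcal/mol at M06-2X/def2-TZVP and 24.6 kcal/mol at ωB97M-V/def2-TZVP: a shift of +3.0 kcal/mol. Over 274 counted steps of this class, the median shift is +3.6 kcal/mol, with eight of ten between +3.0 kcal/mol and +5.4 kcal/mol; among those counted, this step lies at the lower end of that span. With a further step of this class in hand, the estimate of the reaction energy at ωB97M-V/def2-TZVP is the value at M06-2X/def2-TZVP plus 3.6 kcal/mol, with a margin of 1.8 kcal/mol, as far as that span reaches from the median; what the margin covers is the shift's spread among the counted steps, not the error of either level. On this step: 21.6 kcal/mol plus 3.6 kcal/mol gives 25.2 kcal/mol, where ωB97M-V/def2-TZVP gives 24.6 kcal/mol; 0.6 kcal/mol apart, inside the margin.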